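`C[n:2]1[n:5][n:7][c:3](-c2ccccc2-c2ccc(Br)cc2)[n:6]1`

Notes on this step. The ring has five atoms: N2, N5, N7, C3 and N6. A methyl group sits on N2. C3 carries a phenyl ring whose ortho carbon bears a bromophenyl group. N5 and N7 are neighbours between N2 and C3, and N6 joins C3 to N2.

The reaction as drawn: `C[n:2]1[n:5][n:7][c:3](-c2ccccc2-c2ccc(Br)cc2)[n:6]1>>C[N-:2][N+:6]#[C:3]c1ccccc1-c1ccc(Br)cc1.[N:5]#[N:7]`.

As drawn, from left to right, this step is a loss of dinitrogen from a 2,5-disubstituted tetrazole to a nitrile imine.

Bonds C3-N7 and N2-N5 break, and N5 and N7 leave as dinitrogen. N2, N6 and C3 remain as an open chain. That chain has a negative charge drawn on N2 and a positive charge on N6, with C3-N6 drawn as a triple bond. The biaryl group stays on C3 and the methyl group stays on N2.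

From the structures one would expect the step to cost energy, because an aromatic ring would be lost. The forecaster reasoned that the triple bond of dinitrogen would repay a large part of that cost. It thought the aryl group on C3 would ease the product side by conjugation. The forecaster mistakenly judged that the methyl group on N2 would stabilize the anionic end, but methyl is a weak electron donor, not an acceptor. The barrier should stand above the reaction energy. The forecaster argued that both bonds would stretch at once. It pictured a saddle point with dinitrogen still partly bonded and the ring's stabilization already gone.

Now to the energies. Unless something else is named, an energy here is an electronic energy at ωB97M-V/def2-TZVP on geometries from B3LYP-D3(BJ)/def2-SVP in the gas phase, and a barrier is counted from the reactant at its lowest located minimum.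

For the saddle point, the calculation gives a 50.6 kcal/mol barrier in electronic energy above the reactant at its lowest located minimum at ωB97M-V/def2-TZVP//B3LYP-D3(BJ)/def2-SVP in the gas phase. Concerning that climb, the blind forecast of 41.0 kcal/mol for the barrier in electronic energy above the reactant at its lowest located minimum at ωB97M-V/def2-TZVP//B3LYP-D3(BJ)/def2-SVP in the gas phase came out 9.6 kcal/mol too low.

The other kinds of energy come next. Zero-point energy comes in first, and the calculation then has a 46.9 kcal/mol barrier in electronic energy with zero-point energy above the reactant at its lowest located minimum at ωB97M-V/def2-TZVP//B3LYP-D3(BJ)/def2-SVP in the gas phase. Enthalpy is the next kind, with a 47.6 kcal/mol barrier in enthalpy above the reactant at its lowest located minimum at ωB97M-V/def2-TZVP//B3LYP-D3(BJ)/def2-SVP in the gas phase. Free energy follows: going from electronic energy to free energy (harmonic, 1 atm) at B3LYP-D3(BJ)/def2-SVP in the gas phase lowers the barrier, counted from the reactant at its lowest located minimum, by 4.7 kcal/mol. The harmonic barrier itself stands as a 45.9 kcal/mol barrier in free energy (harmonic, 1 atm) above the reactant at its lowest located minimum at ωB97M-V/def2-TZVP//B3LYP-D3(BJ)/def2-SVP in the gas phase. Changing the treatment of the low modes brings a 46.2 kcal/mol barrier in free energy (low modes after Grimme, 1 atm) above the reactant at its lowest located minimum at ωB97M-V/def2-TZVP//B3LYP-D3(BJ)/def2-SVP in the gas phase.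

The standard state of a free energy for dissolved species is the reference concentration, one fixed for every species, at which that free energy is counted. On that footing the harmonic figure is a 45.9 kcal/mol barrier in free energy (harmonic, 1 M) above the reactant at its lowest located minimum at ωB97M-V/def2-TZVP//B3LYP-D3(BJ)/def2-SVP in the gas phase. The low-mode figure is a 46.2 kcal/mol barrier in free energy (low modes after Grimme, 1 M) above the reactant at its lowest located minimum at ωB97M-V/def2-TZVP//B3LYP-D3(BJ)/def2-SVP in the gas phase.

Now where the step leads. The path closes with a reaction energy in electronic energy between the minima at the two ends of the path at B3LYP-D3(BJ)/def2-SVP in the gas phase that comes to 21.3 kcal/mol. The calculation also reports a reaction energy in electronic energy between the minima at the two ends of the path at ωB97M-V/def2-TZVP//B3LYP-D3(BJ)/def2-SVP in the gas phase that comes to 24.2 kcal/mol. Last comes a reaction energy in electronic energy between the separate, relaxed molecules of the two sides at ωB97M-V/def2-TZVP//B3LYP-D3(BJ)/def2-SVP in the gas phase that comes to 25.7 kcal/mol. The blind forecast of 22.0 kcal/mol for the reaction energy in electronic energy between the separate, relaxed molecules of the two sides at ωB97M-V/def2-TZVP//B3LYP-D3(BJ)/def2-SVP in the gas phase came out 3.7 kcal/mol too low.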